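`Fc1c(F)c(F)c([N:5]=[N+:3]=[N-:8])c(F)c1F.C[C:1](C)=[CH2:2]`

Five atoms make up the ring in which the bonds change: N5, N3 and N8 of the azide, and C1 and C2 of the alkene. The azide is pentafluorophenyl azide, `[N-:8]=[N+:3]=[N:5]c1c(F)c(F)c(F)c(F)c1F`, a chain of three nitrogens attached to a benzene ring. That ring has six carbons, and five of them carry fluorine. The sixth carbon holds the chain through N5. As drawn, N5 is double bonded to the central nitrogen N3, which bears a formal plus charge, and N3 is double bonded to the end nitrogen N8, which bears a formal minus charge. The alkene is isobutene, `[CH2:2]=[C:1](C)C`. Its double bond runs between C1 and C2. C1 carries two methyl groups and no hydrogen, while C2 is a bare methylene end with two hydrogens.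

The azide chain closes across the alkene at both of its ends. At the aryl-bearing end the new bond N5-C1 forms, joining the substituted nitrogen to the carbon with the two methyl groups. At the far end the new bond N8-C2 forms, joining the end nitrogen to the methylene carbon. N5-N3 drops to a single bond, and C1-C2 drops to a single bond.

The product is `C[C:1]1(C)[CH2:2][N:8]=[N:3][N:5]1c1c(F)c(F)c(F)c(F)c1F`, a five-membered ring of three nitrogens and two carbons. Going round it, one meets N5, N3, N8, C2 and C1, then N5 again. The formal charges are gone from the drawing. A double bond joins N3 and N8, as it does in the azide as drawn. The pentafluorophenyl group stays on N5, outside the new ring, with its five fluorines in place. N5 therefore carries three single bonds, to N3, to C1 and to the aryl carbon. Both methyl groups end up on C1, the ring carbon next to N5. C2 keeps its two hydrogens and sits between C1 and N8.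

A card of this reaction's class is counted over 47 reactions that we have computed ourselves, each with a path that joins its two ends; each is, as drawn, a 1,3-dipolar cycloaddition of an azide to an alkene; all of them are computed here along the path that bonds the substituted carbon of the alkene to the substituted nitrogen of the azide, and pair an azide with a 1,1-disubstituted alkene. A barrier counts from the separated molecules; all energies are electronic, at ωB97M-V/def2-TZVP//B3LYP-D3(BJ)/def2-SVP in the gas phase. Eight of ten barriers of the card lie between 16.1 kcal/mol and 21.1 kcal/mol; the median is 18.1 kcal/mol. With each member left out in turn, the median of the others misses its barrier by 2.1 kcal/mol on the mean and comes within two kcal/mol for 57% of them. This reaction's own estimate, made without it, is 18.3 kcal/mol. Its calculated barrier is 17.5 kcal/mol. Against the card's middle eight tenths this barrier lies inside the span. The estimate came out 0.8 kcal/mol too high, a miss smaller than the card's mean error of 2.1 kcal/mol. At the saddle point, N5-C1 measures 2.15 Å to 2.27 Å in eight of ten of the card's reactions, 2.20 Å by the card's estimate and 2.28 Å in the calculation; N8-C2 measures 1.99 Å to 2.12 Å in eight of ten of the card's reactions, 2.06 Å by the card's estimate and 2.02 Å in the calculation. Judged by how far the bond changes have come, the transition state is early.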